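`O=[C:9]1[CH2:3][CH:1]=[CH:7][C@H:5](C2CCCC2)[O:8]1`

Two ring openings to compare. C5 carries the group that varies: a cyclopentyl group in `O=[C:9]1[CH2:3][CH:1]=[CH:7][C@H:5](C2CCCC2)[O:8]1`, an acetyl group in `CC(=O)[C@H:5]1[CH:7]=[CH:1][CH2:3][C:9](=O)[O:8]1`. Both reactants are six-membered rings holding an ester group, and the rest of the ring is the same in each. The varied group sits directly on a reacting atom. C5-O8 breaks. C3-C9 breaks as well, and carbon dioxide leaves with C9 and O8. O8-C9 rises to a double bond. C3-C1 and C7-C5 rise to double bonds while C1-C7 drops to a single bond, and that leaves a diene with the varied group on its end carbon, C5.

The forecaster reasoned that C5 would be electron-poor at the transition state. The cyclopentyl group should feed density into C5. The acetyl group should draw density away from C5, and the forecaster judged that its conjugation with the new double bond would not offset that. The forecaster expected the acetyl member to have the higher barrier, and it guessed a size for the gap.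

Barriers are counted from the reactant at its lowest located minimum; unless something else is named they are given in electronic energy, in the gas phase, at ωB97M-V/def2-TZVP//B3LYP-D3(BJ)/def2-SVP. As for the ordering, the blind forecast that the cyclopentyl member would have the lower barrier holds: the barrier in electronic energy above the reactant at its lowest located minimum at ωB97M-V/def2-TZVP//B3LYP-D3(BJ)/def2-SVP in the gas phase for the acetyl member, 44.8 kcal/mol, is higher than that for the cyclopentyl member, 42.5 kcal/mol. Set side by side, the barrier in electronic energy above the reactant at its lowest located minimum at ωB97M-V/def2-TZVP//B3LYP-D3(BJ)/def2-SVP in the gas phase of the acetyl member lies 2.3 kcal/mol above that of the cyclopentyl member. The blind forecast of 2.0 kcal/mol for the gap by which the cyclopentyl member would lie below the other, both barriers taken in electronic energy above the reactant at its lowest located minimum at ωB97M-V/def2-TZVP//B3LYP-D3(BJ)/def2-SVP in the gas phase, came out 0.3 kcal/mol too small, which counts as a hit.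

Now the saddle points, starting at the carbon that carries the change. Here C5-O8 at the transition state of the cyclopentyl member, 2.23 Å, is longer than that bond at the transition state of the acetyl member, 2.18 Å. For the pair of breaking bonds, the cyclopentyl saddle point has C3-C9 at 1.75 Å and C5-O8 at 2.23 Å at the transition state of the cyclopentyl member, and the acetyl one has C3-C9 at 1.75 Å and C5-O8 at 2.18 Å at the transition state of the acetyl member.

How far has each bond come? For this, the bond orders are of Wiberg's kind, in the IAO basis, at B3LYP-D3(BJ)/def2-SVP. Within each member, at the transition state of the cyclopentyl member, C5-O8 is further along than C3-C9, and at the transition state of the acetyl member, C3-C9 is less advanced than C5-O8. Across the pair, the two members are about the same in the C3-C9 distance, the share of its change in bond order that C3-C9 has made and the share of its change in bond order that C5-O8 has made, all at the transition state. On position along the path, the transition state is central in both members.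

Where does the step end? Here the reaction energy in electronic energy between the separate, relaxed molecules of the two sides at ωB97M-V/def2-TZVP//B3LYP-D3(BJ)/def2-SVP in the gas phase for the cyclopentyl member, 3.7 kcal/mol, is higher than that for the acetyl member, -1.1 kcal/mol.

One last check, on the barriers at the geometry's own level: the barrier in electronic energy above the reactant at its lowest located minimum at B3LYP-D3(BJ)/def2-SVP in the gas phase for the cyclopentyl member, 36.9 kcal/mol, and that for the acetyl member, 37.6 kcal/mol, are about the same.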